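The forecaster reasoned from `C[CH:4]=[N+:7]=[N-:9].C[C:2](C=O)=[CH2:5]>>C[C@@H:4]1[N:7]=[N:9][C@@:2](C)(C=O)[CH2:5]1` that C4 would be the nucleophilic end of its molecule and N9 the electrophilic end. As drawn, from left to right, this step is a 1,3-dipolar cycloaddition of a diazo compound to an alkene. Partner A is `C[CH:4]=[N+:7]=[N-:9]`, which bears C4, N7 and N9, and partner B is `[CH2:5]=[C:2](C)C=O`, which bears C2 and C5. In the drawing, C4 carries a methyl group, C2 carries a methyl group and the aldehyde group, and C5 is a methylene end. The product is `C[C@H:4]1[CH2:5][C@:2](C)(C=O)[N:9]=[N:7]1`, with a ring of five atoms. To reach it, C4-C5 and N9-C2 form, while C5-C2 and C4-N7 each drop to a single bond.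

The forecaster judged C5 to be the most electrophilic site of partner B because it stood beta to the carbonyl. It reasoned that the pairing of C4 with C5 would carry the main orbital interaction. The C4-C5 distance should therefore be the short one at the saddle point, and N9-C2 should stay long, since N9 would have to approach a carbon bearing both a methyl group and the aldehyde group. Bonding changes at the saddle point should be small, with the diazo unit only slightly bent and the alkene carbons only mildly pyramidalized, so the transition state should be early. The forecaster reasoned that the entropic cost of uniting two molecules would come on top of the electronic barrier and fix the height in free energy.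

The calculation comes next. Unless something else is named, barriers are counted from the separated molecules and given in free energy (harmonic, 1 M), in the gas phase, at ωB97M-V/def2-TZVP//B3LYP-D3(BJ)/def2-SVP. How high does the climb go? The calculation opens with a 5.8 kcal/mol barrier in electronic energy above the separated molecules at B3LYP-D3(BJ)/def2-SVP in the gas phase. Now the climb in free energy. One set of structures, the saddle point and the minima on both sides as optimised at B3LYP-D3(BJ)/def2-SVP, gives a barrier in free energy (harmonic, 1 M) above the separated molecules in the gas phase of 18.0 kcal/mol at B3LYP-D3(BJ)/def2-SVP, 19.7 kcal/mol at M06-2X/6-31G(d), 21.3 kcal/mol at ωB97X-D/6-311+G(d,p), 23.3 kcal/mol at ωB97X-D/def2-TZVP and 22.0 kcal/mol at ωB97M-V/def2-TZVP. The blind forecast of 22.0 kcal/mol for the barrier in free energy (harmonic, 1 M) above the separated molecules at ωB97M-V/def2-TZVP//B3LYP-D3(BJ)/def2-SVP in the gas phase turned out exactly right, which counts as a hit. The path ends at the product, with a -22.1 kcal/mol reaction energy in free energy (harmonic, 1 M) between the separate, relaxed molecules of the two sides at ωB97M-V/def2-TZVP//B3LYP-D3(BJ)/def2-SVP in the gas phase.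

What does each molecule pay to deform to its saddle geometry? The electronic distortion energy of partner B at B3LYP-D3(BJ)/def2-SVP in the gas phase, 9.1 kcal/mol, is smaller than that of partner A, 13.1 kcal/mol. Set against these stands an electronic interaction energy of -16.3 kcal/mol between the two distorted partners at the transition state at B3LYP-D3(BJ)/def2-SVP in the gas phase. Between the frontier orbitals of the two molecules, the gap from the HOMO of partner A to the LUMO of partner B at B3LYP-D3(BJ)/def2-SVP, 3.9 eV, is smaller than the gap from the HOMO of partner B to the LUMO of partner A at B3LYP-D3(BJ)/def2-SVP, 5.9 eV.

What do the new bonds look like at the saddle point? The optimised structure has C4-C5 measuring 2.17 Å at the transition state. The forecast of 2.20 Å for C4-C5 turned out 0.03 Å too long, which counts as a hit. For the other new bond, the same structure has N9-C2 measuring 2.52 Å. The forecast of 2.75 Å for N9-C2 turned out 0.23 Å too long. For comparison, the finished ring has C4-C5 measuring 1.54 Å at the product end of the path and N9-C2 measuring 1.52 Å.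

The charges are IAO charges and the bond orders are of Wiberg's kind, in the IAO basis, at B3LYP-D3(BJ)/def2-SVP. What happens to the charge between the molecules? Partner A has given up 0.19 e of charge at the transition state, and partner B has taken up 0.19 e of charge at the transition state. How far have the bonds come? The new bonds stand at a C4-C5 bond order of 0.38 at the transition state and an N9-C2 bond order of 0.17. The bonds already present in the partners show a C4-N7 bond order of 1.27, a C5-C2 bond order of 1.52 and an N7-N9 bond order of 2.33. C4-C5 has covered 38% of the way to its product bond order, and N9-C2 has covered 18% of the way to its product bond order. The two forming bonds have made 28% of their change in bond order on average, with a synchronicity of 0.66 at the transition state. The blind forecast that the transition state would be early holds: the saddle point is early.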